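`[NH:4]([C:3](=[O:5])[C@@H:7](C)[CH2:8]C)[c:1]1nc(n(c[cH:2]1)[C@@H]1O[C@H](C)[C@H](CC1)O)=O`

The amide link C3-N4 is the part that moves, and you asked how much energy it takes to turn it. Here is the molecule: `[NH:4]([C:3](=[O:5])[C@@H:7](C)[CH2:8]C)[c:1]1nc(n(c[cH:2]1)[C@@H]1O[C@H](C)[C@H](CC1)O)=O`. N4 holds H4 and the ring carbon C1, while C3 holds O5 and the branched carbon C7, which carries a methyl group and an ethyl arm through C8. The motion is a turn around the bond from carbon to nitrogen of an N-aryl amide. In the first minimum C1 stands on the side of O5, and in the second minimum H4 does. The origin of the coordinates and energies is OrbMol v2, which is a neural network potential.

The forecaster, with only the drawing in hand, reasoned that turning C3-N4 broke the overlap between the nitrogen lone pair and the carbonyl, and took the start for the usual secondary amide, its ring lying flat with the hydrogen on C2 in a weak attractive contact with O5. The forecaster judged that the end forced the heteroaryl ring to face C7 with its methyl and ethyl arms, and that this clash twisted the ring out of plane and cost part of its conjugation. With the contact to O5 lost as well, the forecaster put the end clearly uphill, by more than in a simple amide. The forecaster placed the barrier lower than in an alkyl amide, reasoning that the electron-poor ring drew the lone pair away from the carbonyl and could still take it up at the transition state. The branch at C7, the forecaster thought, also destabilised the start a little. At the transition state the forecaster pictured the amide resonance gone, with C3-N4 stretched and the carbonyl a touch shorter.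

Here is what came out. The zero is the first minimum, in gas-phase electronic energy. The calculation puts a saddle point 14.9 kcal/mol above the start on the path. One initial conformer stands behind the barrier. The step ends 10.7 kcal/mol above its start, which leaves a barrier of 4.2 kcal/mol for the way back. Only one of the two ways over the top was calculated.

Now follow the atoms through the turn. The torsion angle O5-C3-N4-H4 passes from about 180° through 58° at the saddle point to about 20°. In the first minimum the torsion O5-C3-N4-C1 is about 0°, at the saddle point -83°, in the second minimum about -155°. At the transition state C1 and H4 straddle the carbonyl plane and lean toward O5. C3-N4 is 1.45 Å in the transition state, against 1.38 Å in the first minimum and 1.39 Å in the second minimum. In the first minimum C3-O5 is 1.21 Å, at the saddle point 1.20 Å, in the second minimum 1.21 Å. The sum of the three bond angles at N4 goes from 360° in the first minimum to about 350° at the saddle and to 360° in the second minimum. A turn about C7-C3 comes with the motion: in the first minimum the dihedral angle C8-C7-C3-O5 is about 90°, at the saddle point 135°, in the second minimum about -150°. The tilt about N4-C1, counted from flat, is about 0° in the first minimum, about 15° at the saddle and about 25° in the second minimum. The potential stands in for ωB97M-V in def2-TZVPD.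

Last, the forecast meets the calculation. The forecast of 15.5 kcal/mol for the barrier was 0.6 kcal/mol too high, and the forecast of 5.5 kcal/mol for end minus start ended up 5.2 kcal/mol too low. For the axis at the transition state the guess stood at 1.44 Å, 0.01 Å too short.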